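The opening thought on seeing `C[N-:4][N+:9]#[C:5]C(F)(F)F.COC(OC)[C:8]#[C:6]C>>COC(OC)[c:8]1[c:5](C(F)(F)F)[n:9][n:4](C)[c:6]1C` concerns the ring on the right of the arrow. The step drawn here, read from left to right, is a 1,3-dipolar cycloaddition of a nitrile imine to an alkyne. Partner A is `C[N-:4][N+:9]#[C:5]C(F)(F)F`, which bears N4, C5 and N9, and partner B is `C[C:6]#[C:8]C(OC)OC`, which bears C6 and C8.

The reacting chain of partner A runs N4, N9, C5: N4 is drawn with a negative charge and carries a methyl group, N9 is drawn with a positive charge and stands in the middle, and C5 is tied to N9 by a triple bond and carries the trifluoromethyl group. In partner B a triple bond joins C6, which bears a methyl group, to C8, which bears a dimethoxymethyl group. Two bonds form, C5-C8 and N4-C6. The ring of the product holds five atoms, N4, N9, C5, C8 and C6, and each group stays on the atom that bore it.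

The forecaster reasoned that the trifluoromethyl group would pull electron density from C5. C5 should then be the electrophilic end of the dipole, and N4 should be its nucleophilic end. The forecaster argued that the methyl group on C6 would push density toward C8. C8 should then be the nucleophilic carbon of the alkyne. The forecaster judged that the dimethoxymethyl group would be too weakly withdrawing to change this. The main orbital interaction was expected between C5 and C8, so C5-C8 should be the more advanced bond, with a distance clearly shorter than that of N4-C6 at the transition state. The forecaster thought that a dipole high in energy and easily bent should add to the alkyne readily. Two substituents on the alkyne were expected to add some cost to the barrier. The forecaster reasoned that a large release of energy on closing the ring would keep the transition state toward the separated reactants. Such a transition state should have long forming bonds and an early position.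

The calculation locates a saddle point with a single imaginary frequency of 291i cm-1. The path runs in one stage. How long are the two new contacts at this point? The optimised structure has a C5-C8 distance of 2.33 Å at the transition state. The forecast of 2.22 Å for C5-C8 was 0.11 Å too short, which counts as a hit. Between the two methyl-bearing atoms the same structure has an N4-C6 distance of 2.46 Å. The forecast of 2.50 Å for N4-C6 was 0.04 Å too long, which counts as a hit. The closed ring has a C5-C8 distance of 1.42 Å at the product end of the path and an N4-C6 distance of 1.37 Å. The motion across the saddle point engages both contacts: of the stretching of the two forming bonds in the imaginary mode, C5-C8 makes up 53%, and of the stretching of the two forming bonds in the imaginary mode, N4-C6 makes up 47%.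

How far have the bonds come at the saddle point? For the numbers on this question, charges are IAO charges and bond orders are Wiberg bond orders in the IAO basis, at B3LYP-D3(BJ)/def2-SVP. The bond order of C5-C8 at the transition state, 0.22, and that of N4-C6, 0.17, are about the same, and at the transition state, C5-C8 and N4-C6 are about equally far along. Within the partners, the saddle point has a bond order of 1.53 for N9-N4 at the transition state, a bond order of 2.02 for C5-N9 and a bond order of 2.57 for C8-C6. On the way to the ring, C5-C8 has covered 17% of the way to its product bond order, and N4-C6 has covered 14% of the way to its product bond order. On average the two forming bonds stand at 15% of their change in bond order. The blind forecast that the transition state would be early holds: the transition state is early.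

At this geometry the two partners carry a net charge of 0.01 e on partner A at the transition state and a net charge of -0.01 e on partner B at the transition state. The frontier orbitals of the free partners offer two pairings, and the gap from the HOMO of partner A to the LUMO of partner B at B3LYP-D3(BJ)/def2-SVP, 8.0 eV, is larger than the gap from the HOMO of partner B to the LUMO of partner A at B3LYP-D3(BJ)/def2-SVP, 5.6 eV.

The energies of the step remain, and energies are given in electronic energy at ωB97M-V/def2-TZVP//B3LYP-D3(BJ)/def2-SVP in the gas phase, unless something else is named, and a barrier is counted from the separated molecules. Reaching the saddle point costs each partner a distortion. The electronic distortion energy of partner B at B3LYP-D3(BJ)/def2-SVP in the gas phase, 4.8 kcal/mol, is smaller than that of partner A, 10.2 kcal/mol. Set against this distortion stands an electronic interaction energy of -15.5 kcal/mol between the two distorted partners at the transition state at B3LYP-D3(BJ)/def2-SVP in the gas phase. What separates the two ends of the step? Across the whole step there is a -121.2 kcal/mol reaction energy in electronic energy between the separate, relaxed molecules of the two sides at ωB97M-V/def2-TZVP//B3LYP-D3(BJ)/def2-SVP in the gas phase. How high is the climb to the saddle point? The calculation gives a barrier in electronic energy above the separated molecules at ωB97M-V/def2-TZVP//B3LYP-D3(BJ)/def2-SVP in the gas phase that comes to 4.9 kcal/mol. The blind forecast of 12.5 kcal/mol for the barrier in electronic energy above the separated molecules at ωB97M-V/def2-TZVP//B3LYP-D3(BJ)/def2-SVP in the gas phase was 7.6 kcal/mol too high.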